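Look first at what sits around the reacting atoms in `C=[C:1]=[CH:8][O:7][CH3:6]`. C1 is the middle carbon of a cumulated pair of double bonds: one runs to a terminal methylene group, the other to C8. C8 carries one hydrogen and the oxygen O7, and O7 carries the methyl carbon C6. Now put the product `C=[C:1]([CH:8]=[O:7])[CH3:6]` beside it. Where is the methyl group there? On C1. What is O7 there? A carbonyl oxygen on C8.

Which bonds have to change? C6-O7 breaks. C6-C1 forms. C1-C8 drops to a single bond, and C8-O7 rises to a double bond. The terminal methylene double bond is drawn the same on both sides. The reacting atoms C1, C8, O7 and C6 form a ring of four atoms at the transition state.

What would you expect from the structures alone? The forecaster reasoned that a methyl group shifting between the ends of a three-atom frame is orbitally disfavoured, so the barrier should be large. It thought that the oxygen could let its bond to the methyl carbon stretch toward a cation-like methyl over an anion-like frame, which should bring the barrier down somewhat against an all-carbon case. The forecaster pictured the methyl bridging both ends, and it expected the bond to oxygen to be the shorter of the two since such bonds are intrinsically shorter. It expected the breaking bond to have given up a greater share of its order than the forming bond had acquired, as a cation-like migrating methyl would suggest.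

The RGD1 data set gives the saddle point and the energies: electronic energies at B3LYP-D3/TZVP in the gas phase, each side as the set optimised it. Ours, on the set's geometries, are the bond orders (Wiberg, IAO basis) and the IAO charges, at B3LYP-D3(BJ)/def2-SVP. The set assigned the saddle point to this reaction with a trained classifier, and it reports no path followed from it at a DFT level. In the set the step runs the other way round, from the side told here as the product; the barrier at the set's level is counted from the set's own energies of the saddle point and of the side told here as the reactant.

How long are the two bonds to the methyl carbon? The optimised saddle point has C6-O7 at 2.08 Å and C6-C1 at 2.41 Å at the transition state. For the breaking bond, the forecast of 1.95 Å for C6-O7 came out 0.13 Å too short, which counts as a hit. The forecast of 2.15 Å for C6-C1 came out 0.26 Å too short.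

How far has each bond come? In bond orders you find C6-O7 with a bond order of 0.41 and C6-C1 with a bond order of 0.40. Set against each other, the forecast that C6-O7 would be further along than C6-C1 at the transition state holds: C6-O7 is further along than C6-C1 at the transition state; by the shares of their change, 57% for C6-O7 and 39% for C6-C1. The frame shows C1-C8 with a bond order of 1.36 and C8-O7 with a bond order of 1.54. Which side does the saddle point look like? On average the two forming and breaking bonds stand at 48% of their change in bond order, and the transition state is central.

How high is the climb? The calculation finds a 64.6 kcal/mol barrier above the reactant. On that height, the blind forecast of 52.0 kcal/mol for the barrier came out 12.6 kcal/mol too low. How do the two sides compare? The step comes with a reaction energy of -36.8 kcal/mol. For the way back you get a reverse barrier above the product that comes to 101.4 kcal/mol.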